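A: Take `C[C:5]1=[CH:6][C:3](=O)[C@:8]1(C)c1ccncc1>>C/[C:5]([CH:6]=[C:3]=O)=[C:8](/C)c1ccncc1`: the one bond that breaks is C3-C8, and no bond forms between atoms that were apart.

B: So a ring opens. Which ring?

A: The four-membered ring of the reactant `C[C:5]1=[CH:6][C:3](=O)[C@:8]1(C)c1ccncc1`, built from the carbonyl carbon C3, the alkene carbons C6 and C5, and the quaternary carbon C8. C3 carries the oxygen, C6 one hydrogen, C5 a methyl group, and C8 a methyl group and a six-membered ring with one nitrogen atom.

B: And the other bonds of that ring?

A: They change order. C3-C6 rises to a double bond. C5-C8 rises to a double bond. C6-C5 drops to a single bond.

B: What does that leave at each end of the opened chain?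

A: C3 ends up in a ketene, doubly bonded to C6 and to the oxygen. C8, a stereocentre in the reactant, becomes an alkene carbon in `C/C(C=C=O)=C(/C)c1ccncc1`.

B: Does the product as drawn keep any stereochemical information?

A: It keeps a double-bond geometry. Across C5-C8 the two methyl groups stand trans, which places C6 cis to the methyl group on C8 and trans to the six-membered nitrogen ring.

B: Does anything happen outside those four carbons?

A: No hydrogen changes its place, and the six-membered nitrogen ring keeps its bonds as drawn. One molecule goes in and one molecule comes out.

B: How high is the barrier to that opening?

A: Energies are electronic, at B3LYP-D3(BJ)/def2-SVP; the barrier is counted from the minimum at the reactant end of the path; each number in a solvent rests on single points at the gas-phase geometries and is set against the gas phase; 0.5 kcal/mol or less counts as about the same. The calculation finds for this ring opening a barrier of 24.7 kcal/mol in the gas phase.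

B: In acetonitrile the conductor-like model raises the barrier by 1.6 kcal/mol and SMD raises it by 1.5 kcal/mol.

A: In toluene the conductor-like model raises the barrier by 0.9 kcal/mol and SMD raises it by 0.9 kcal/mol.

B: In the conductor-like model the barrier comes out 0.7 kcal/mol higher in acetonitrile than in toluene.

A: By charge is meant the IAO charge. The labelled atoms are the ring carbons C3, C5, C6 and C8 as drawn, where C3-C8 breaks, C3-C6 and C5-C8 rise to double bonds and C6-C5 drops to a single bond. At the transition state the labelled atoms bear 0.15 e more charge, signs aside, than at the reactant end of the path. Take 100 steps computed alike whose labelled atoms bear over 0.10 e more charge, signs aside, at the transition state: acetonitrile in the conductor-like model lowers the barrier in 64 of them, leaves it about the same in 20 and raises it in 16; this step is among the 16 with the higher barrier; in SMD acetonitrile raises this step's barrier.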